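The ring of atoms in which the bonds change can be read straight from one member of the series as drawn: `C[S:6][O:3][C:5]1([C:2]#[C:4]C2OCCO2)CCC1>>C[S@@:6](=[O:3])[C:4](C1OCCO1)=[C:2]=[C:5]1CCC1`. What does that drawing force on us? Walk along the labels: S6 is bonded to O3, O3 to C5, C5 to C2, and C2 to C4 through a triple bond, while C4 and S6 share no bond in the reactant. A new bond between C4 and S6 closes that chain, and the reacting atoms form a ring of five atoms at the transition state. C4-S6 forms and C5-O3 breaks. Those are the two bonds drawn as made or lost, but the atoms between them change as well. C2-C5 gains double-bond character, O3-S6 gains double-bond character, and C4-C2, triple in the reactant, is drawn double in the product. The oxygen ends up doubly bonded to sulfur, and the three carbons C4, C2 and C5 end up joined by two double bonds in a row. All twelve members share this, with the same labels on the same atoms. In each of them C5 belongs to a four-membered carbon ring and S6 carries a methyl group.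

What, then, differs? One place: the group on C4, the carbon that takes up the new bond to S6. That group stands directly on a reacting atom, and in all twelve members the atom that joins it to C4 is a carbon. What surrounds this carbon sorts the members. In the 1,3-dioxolan-2-yl member, `CSOC1(C#CC2OCCO2)CCC1`, and the dimethoxymethyl member, `COC(C#CC1(OSC)CCC1)OC`, it bears two oxygens. In `CSOC1(C#Cc2cccnc2)CCC1`, `CSOC1(C#Cc2ccc(C#N)cc2)CCC1` and `CSOC1(C#Cc2c(F)c(F)c(F)c(F)c2F)CCC1`, the 3-pyridyl, 4-cyanophenyl and pentafluorophenyl members, it belongs to a six-membered ring. In the acetoxymethyl and (methoxycarbonyl)methyl members it is a methylene, bonded to the ester oxygen in the one and to the ester carbonyl carbon in the other. The methyl, isopropyl and cyclopropyl members have carbon and hydrogen alone around it. That leaves two: the cyano member, `CSOC1(C#CC#N)CCC1`, where it is triple-bonded to nitrogen, and the trifluoromethyl member, `CSOC1(C#CC(F)(F)F)CCC1`, where it bears three fluorines.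

A careful reader now asks for two things about each member: where the product end of the path lies against the reactant end, and how high the climb between them is. The ends of the path come up for questioning next, group by group. What follows is electronic energy at ωB97M-V/def2-TZVP on geometries from B3LYP-D3(BJ)/def2-SVP in the gas phase, with each barrier counted from the minimum at the reactant end of the path, wherever nothing else is named. The two groups with two oxygens come out with a reaction energy of -0.9 kcal/mol in electronic energy between the minima at the two ends of the path at ωB97M-V/def2-TZVP//B3LYP-D3(BJ)/def2-SVP in the gas phase for the 1,3-dioxolan-2-yl member and a reaction energy of 0.3 kcal/mol in electronic energy between the minima at the two ends of the path at ωB97M-V/def2-TZVP//B3LYP-D3(BJ)/def2-SVP in the gas phase for the dimethoxymethyl member. For the six-membered rings the calculation finds a reaction energy of 3.0 kcal/mol in electronic energy between the minima at the two ends of the path at ωB97M-V/def2-TZVP//B3LYP-D3(BJ)/def2-SVP in the gas phase for the 3-pyridyl member, a reaction energy of 2.4 kcal/mol in electronic energy between the minima at the two ends of the path at ωB97M-V/def2-TZVP//B3LYP-D3(BJ)/def2-SVP in the gas phase for the 4-cyanophenyl member and a reaction energy of 5.0 kcal/mol in electronic energy between the minima at the two ends of the path at ωB97M-V/def2-TZVP//B3LYP-D3(BJ)/def2-SVP in the gas phase for the pentafluorophenyl member. The two methylene groups stand at a reaction energy of 2.6 kcal/mol in electronic energy between the minima at the two ends of the path at ωB97M-V/def2-TZVP//B3LYP-D3(BJ)/def2-SVP in the gas phase for the acetoxymethyl member and a reaction energy of 2.2 kcal/mol in electronic energy between the minima at the two ends of the path at ωB97M-V/def2-TZVP//B3LYP-D3(BJ)/def2-SVP in the gas phase for the (methoxycarbonyl)methyl member. Carbon and hydrogen alone around the linking carbon give a reaction energy of 3.4 kcal/mol in electronic energy between the minima at the two ends of the path at ωB97M-V/def2-TZVP//B3LYP-D3(BJ)/def2-SVP in the gas phase for the methyl member, a reaction energy of 2.7 kcal/mol in electronic energy between the minima at the two ends of the path at ωB97M-V/def2-TZVP//B3LYP-D3(BJ)/def2-SVP in the gas phase for the isopropyl member and a reaction energy of 2.4 kcal/mol in electronic energy between the minima at the two ends of the path at ωB97M-V/def2-TZVP//B3LYP-D3(BJ)/def2-SVP in the gas phase for the cyclopropyl member. The two groups still open come in at a reaction energy of 1.2 kcal/mol in electronic energy between the minima at the two ends of the path at ωB97M-V/def2-TZVP//B3LYP-D3(BJ)/def2-SVP in the gas phase for the cyano member and a reaction energy of -2.3 kcal/mol in electronic energy between the minima at the two ends of the path at ωB97M-V/def2-TZVP//B3LYP-D3(BJ)/def2-SVP in the gas phase for the trifluoromethyl member.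

Do the barriers go with these values at all? Across the series the barrier in electronic energy above the minimum at the reactant end of the path at ωB97M-V/def2-TZVP//B3LYP-D3(BJ)/def2-SVP in the gas phase goes up as the reaction energy in electronic energy between the minima at the two ends of the path at ωB97M-V/def2-TZVP//B3LYP-D3(BJ)/def2-SVP in the gas phase goes up. How steep is that line, and how wide is the scatter around it? A line through the 12 members gives the barrier in electronic energy above the minimum at the reactant end of the path at ωB97M-V/def2-TZVP//B3LYP-D3(BJ)/def2-SVP in the gas phase a slope of 1.4 kcal/mol per kcal/mol against the reaction energy in electronic energy between the minima at the two ends of the path at ωB97M-V/def2-TZVP//B3LYP-D3(BJ)/def2-SVP in the gas phase, with r squared 0.77 and a scatter of 1.4 kcal/mol. A line deserves a test on a member it has never seen: how does one drawn through the other members do on the trifluoromethyl member? A line against the reaction energy in electronic energy between the minima at the two ends of the path at ωB97M-V/def2-TZVP//B3LYP-D3(BJ)/def2-SVP in the gas phase that was fitted without the trifluoromethyl member puts the barrier in electronic energy above the minimum at the reactant end of the path at ωB97M-V/def2-TZVP//B3LYP-D3(BJ)/def2-SVP in the gas phase of that member at 16.5 kcal/mol, which came out 0.4 kcal/mol too high.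

Now the barriers themselves, taken in pairs. Set the 1,3-dioxolan-2-yl group beside the 3-pyridyl ring: the barrier in electronic energy above the minimum at the reactant end of the path at ωB97M-V/def2-TZVP//B3LYP-D3(BJ)/def2-SVP in the gas phase for the 3-pyridyl member, 23.0 kcal/mol, is higher than that for the 1,3-dioxolan-2-yl member, 17.7 kcal/mol. Do the two other six-membered rings give one value? The barrier in electronic energy above the minimum at the reactant end of the path at ωB97M-V/def2-TZVP//B3LYP-D3(BJ)/def2-SVP in the gas phase for the pentafluorophenyl member, 24.6 kcal/mol, is higher than that for the 4-cyanophenyl member, 21.6 kcal/mol. What of the cyano group against the acetoxymethyl group? The barrier in electronic energy above the minimum at the reactant end of the path at ωB97M-V/def2-TZVP//B3LYP-D3(BJ)/def2-SVP in the gas phase for the acetoxymethyl member, 20.6 kcal/mol, is lower than that for the cyano member, 22.7 kcal/mol. The next pair brings an ester group on a methylene beside a branched group: the barrier in electronic energy above the minimum at the reactant end of the path at ωB97M-V/def2-TZVP//B3LYP-D3(BJ)/def2-SVP in the gas phase for the (methoxycarbonyl)methyl member, 23.7 kcal/mol, and that for the isopropyl member, 24.3 kcal/mol, are about the same. The two remaining groups of carbon and hydrogen make another pair: the barrier in electronic energy above the minimum at the reactant end of the path at ωB97M-V/def2-TZVP//B3LYP-D3(BJ)/def2-SVP in the gas phase for the cyclopropyl member, 24.8 kcal/mol, and that for the methyl member, 25.4 kcal/mol, are about the same. The dimethoxymethyl group on C4 comes out with a barrier of 18.5 kcal/mol in electronic energy above the minimum at the reactant end of the path at ωB97M-V/def2-TZVP//B3LYP-D3(BJ)/def2-SVP in the gas phase for the dimethoxymethyl member. The lowest barrier in electronic energy above the minimum at the reactant end of the path at ωB97M-V/def2-TZVP//B3LYP-D3(BJ)/def2-SVP in the gas phase in the series is 16.0 kcal/mol, for the trifluoromethyl member. Over all twelve members the computed values span a range of 9.4 kcal/mol between the lowest and the highest value of the barrier in electronic energy above the minimum at the reactant end of the path at ωB97M-V/def2-TZVP//B3LYP-D3(BJ)/def2-SVP in the gas phase in the series.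

Does the reaction energy go along with the barrier here?

Among the twelve members, in thirty-six of the thirty-eight pairs that differ in both, the lower barrier in electronic energy above the minimum at the reactant end of the path at ωB97M-V/def2-TZVP//B3LYP-D3(BJ)/def2-SVP in the gas phase goes with the lower reaction energy between the minima at the two ends of the path, in the other two with the higher; in sixteen further pairs the barrier differs though the reaction energy does not.

Now the geometry of the saddle point: what are the two distances C4-S6 and C5-O3 in each member? The members with two oxygens next to C4 show C4-S6 at 2.07 Å and C5-O3 at 1.78 Å at the transition state of the 1,3-dioxolan-2-yl member and C4-S6 at 2.08 Å and C5-O3 at 1.79 Å at the transition state of the dimethoxymethyl member. The 3-pyridyl ring shows C4-S6 at 2.27 Å and C5-O3 at 1.89 Å at the transition state of the 3-pyridyl member. The 4-cyanophenyl ring brings C4-S6 at 2.22 Å and C5-O3 at 1.85 Å at the transition state of the 4-cyanophenyl member. The pentafluorophenyl ring has C4-S6 at 2.30 Å and C5-O3 at 1.88 Å at the transition state of the pentafluorophenyl member. The optimised structures of the methylene groups have C4-S6 at 2.13 Å and C5-O3 at 1.84 Å at the transition state of the acetoxymethyl member and C4-S6 at 2.41 Å and C5-O3 at 1.98 Å at the transition state of the (methoxycarbonyl)methyl member. With carbon and hydrogen alone around the linking carbon, the structures have C4-S6 at 2.36 Å and C5-O3 at 2.00 Å at the transition state of the methyl member, C4-S6 at 2.34 Å and C5-O3 at 1.98 Å at the transition state of the isopropyl member and C4-S6 at 2.35 Å and C5-O3 at 1.99 Å at the transition state of the cyclopropyl member. The cyano group gives C4-S6 at 2.33 Å and C5-O3 at 1.92 Å at the transition state of the cyano member. The trifluoromethyl group gives C4-S6 at 2.05 Å and C5-O3 at 1.76 Å at the transition state of the trifluoromethyl member.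

Does the C4-S6 distance at the transition state go along with the barrier?

Among the twelve members, in forty-four of the forty-six pairs that differ in both, the lower barrier in electronic energy above the minimum at the reactant end of the path at ωB97M-V/def2-TZVP//B3LYP-D3(BJ)/def2-SVP in the gas phase goes with the shorter C4-S6 distance at the transition state, in the other two with the longer; in eight further pairs the barrier differs though that distance does not.

And does the C5-O3 distance at the transition state go along with the barrier?

Among the twelve members, in forty-six of the forty-seven pairs that differ in both, the lower barrier in electronic energy above the minimum at the reactant end of the path at ωB97M-V/def2-TZVP//B3LYP-D3(BJ)/def2-SVP in the gas phase goes with the shorter C5-O3 distance at the transition state, in the other one with the longer; in seven further pairs the barrier differs though that distance does not.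

The bond orders are of Wiberg's kind, in the IAO basis, at B3LYP-D3(BJ)/def2-SVP. Where on the path does the saddle point lie? The transition state is central in all twelve members. How does the change divide between the two bonds? Take the trifluoromethyl member: C4-S6 stands at 75% of its change in bond order at the transition state of the trifluoromethyl member, and C5-O3 stands at 43% of its change in bond order. At the transition state of the trifluoromethyl member, C5-O3 is less advanced than C4-S6. What of the two groups with two oxygens? C4-S6 is further along than C5-O3 at the transition state of the 1,3-dioxolan-2-yl member, and C4-S6 is further along than C5-O3 at the transition state of the dimethoxymethyl member. The acetoxymethyl group is the next to ask about: C4-S6 is further along than C5-O3 at the transition state of the acetoxymethyl member. And the 3-pyridyl and pentafluorophenyl rings? C4-S6 and C5-O3 are about equally far along at the transition state of the 3-pyridyl member, and C4-S6 and C5-O3 are about equally far along at the transition state of the pentafluorophenyl member. By experiment this kind of rearrangement runs downhill, even where a calculation makes it uphill: in solution, propargylic sulfenates as a rule turn wholly into the allenyl sulfoxides.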